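What could the forecaster see? The drawn structures, the list of bonds that change, and the question. No geometry, no energy, no number of any kind. I put myself in the same seat for a moment.

The reactant is `CC(N)[C:4]1(N)[CH2:2][O:3][CH2:7]1`. I read a four-membered ring of C4, C2, O3 and C7. C4 carries an amino group and the side chain. C2 and C7 are the two methylene groups, each bonded to O3. On the product side stand `CC(N)[C:4](N)=[CH2:7]` and `[O:3]=[CH2:2]`. So the ring comes apart into two molecules. C4-C2 breaks. C7-O3 breaks. C4-C7 rises to a double bond. C2-O3 rises to a double bond. That much is bookkeeping, and I commit to it.

Now the forecaster's reasoning. The forecaster argued that an even four-centre cleavage should be unfavourable. It reasoned that the transition state would therefore be lopsided, with one ring bond nearly gone and the other only stretched. The forecaster judged that C4 should support radical or cationic character well, since C4 has an amino group and no hydrogen. A primary centre at C7 would get no direct help from that group, in the forecaster's view. It reasoned that the lone pair of the amino group would feed into C4 and that density would be pushed over C2 and O3 toward the new carbonyl group. The forecaster concluded that C4-C2 should be very long at the transition state, and it thought that C7-O3 would be only moderately lengthened. For the barrier, the forecaster assumed a typical value for the cleavage of the plain parent ring. It reasoned that the amino group and the substitution at C4 should take several units off that value. Averaged over one bond nearly gone and one partly changed, the transition state would be central, the forecaster concluded.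

The saddle point and the energies are the RGD1 data set's: electronic energies at B3LYP-D3/TZVP in the gas phase, each side as the set optimised it, each molecule on its own. The set assigned the saddle point to this reaction with a trained classifier and reports no path followed from it at a DFT level. Bond orders (Wiberg, IAO basis) and IAO charges are ours, at B3LYP-D3(BJ)/def2-SVP on the set's geometries.

I take the bonds one at a time. The optimised saddle point has C4-C2 measuring 1.90 Å at the transition state. On that carbon-carbon distance: the forecast of 2.20 Å for C4-C2 was 0.30 Å too long. Next the ring bond to oxygen, where the same structure shows C7-O3 measuring 2.09 Å. The forecast of 1.65 Å for C7-O3 was 0.44 Å too short.

How much bonding remains in each? The calculation finds a bond order of 0.49 for C4-C2 and a bond order of 0.36 for C7-O3. As shares of the change: C4-C2 has made 50% of its change in bond order, and C7-O3 has made 62% of its change in bond order. The two bonds that gain double-bond character show a bond order of 1.23 for C4-C7 and a bond order of 1.28 for C2-O3. I also note a synchronicity of 0.89 at the transition state. And the mean: on average the two breaking bonds stand at 56% of their change in bond order at the transition state. Where does the saddle point stand between the two sides? The blind forecast that the transition state would be central holds: the saddle point is central.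

Now the energies. The two sides of the step are separated by a reaction energy of 0.8 kcal/mol. For the back reaction there is a 63.1 kcal/mol reverse barrier above the separate products. The forward climb comes out as a barrier of 64.0 kcal/mol above the reactant. Against that height, the blind forecast of 57.0 kcal/mol for the barrier was 7.0 kcal/mol too low.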